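In `O=[C:1]=[C:7](Cl)Cl.C1[CH:8]=[CH:9]1>>O=[C:1]1[C:7](Cl)(Cl)[C@@H:9]2C[C@H:8]12`, two chlorine atoms sit on C7, an oxygen atom sits on C1, and C8 and C9 each carry one hydrogen atom and share one methylene carbon as their neighbour. The molecule on the left, `O=[C:1]=[C:7](Cl)Cl`, is dichloroketene: a chain of oxygen, C1 and C7 in which C1 carries two double bonds, one to oxygen and one to C7, and in which C7 holds no hydrogen. The second molecule, `[CH:9]1=[CH:8]C1`, is cyclopropene, a three-membered ring of C8, C9 and a methylene carbon, with a double bond between C8 and C9. As drawn, C8 and C9 carry identical groups, so the two alkene carbons differ by their labels alone. The product, `O=C1[C@H]2C[C@H]2C1(Cl)Cl`, holds all the atoms of both molecules. As drawn, from left to right, this step is a [2+2] cycloaddition of a ketene with an alkene to a cyclobutanone.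

Two bonds form in this step: C7-C9 joins the dichlorinated carbon to one alkene carbon, and C1-C8 joins the carbonyl carbon to the other alkene carbon. C7-C1 drops to a single bond, and C8-C9 drops to a single bond. The carbon-oxygen double bond on C1 stays in the product as drawn, and so do both carbon-chlorine bonds on C7. In the product C1 is bonded to C7, C7 to C9, C9 to C8 and C8 to C1, so a four-membered ring closes. This ring shares the bond between C8 and C9 with the three-membered ring, which keeps its methylene carbon and that carbon's two hydrogen atoms. The product is therefore a cyclobutanone fused to a cyclopropane. The four ring atoms now differ in their surroundings: C1 is the carbonyl carbon, C7 carries both chlorine atoms and has four single bonds, C8 stands next to the carbonyl carbon, and C9 stands next to the dichlorinated carbon. C8 and C9 each keep one hydrogen atom and are drawn as stereocentres with a defined configuration.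

At B3LYP-D3(BJ)/def2-SVP in the gas phase: electronic energies, counted from the complex of the two partners; a bond's progress is the share made of its change in Wiberg bond order between the path's two ends. 18.7 kcal/mol is the barrier, -61.9 kcal/mol the reaction energy. The saddle point in numbers: C7-C9 2.97 Å (bond order 0.12) and C1-C8 1.89 Å (bond order 0.44). The 53 steps of its class, computed alike, have a median of 41% for how far the two forming bonds have come at the saddle point, and eight of ten lie between 26% and 49%; here it is 28% on the mean: this step lies inside that span. These steps split at their median reaction energy, -28.4 kcal/mol: the more downhill half has its saddle points at a median of 30%, the other half at 47%: in this class the bonds have come less far at the saddle points of the more downhill steps; this step is of the more downhill half. Three classes computed alike, in the order of their median reaction energies, each with that median and with the median of how far the bonds have come at its saddle points: 1,461 steps of the kind a 1,3-dipolar cycloaddition of a nitrile oxide to an alkene: -34.6 kcal/mol, 26%; this step's own class, 53 steps: -28.4 kcal/mol, 41%; 44 steps of the kind a loss of carbon dioxide from a 1,3,4-oxathiazol-2-one to a nitrile sulfide: +8.6 kcal/mol, 62%. Over the steps of this step's class the bond in C7-C9's place is the further along at the saddle point in 0 of every 100, the one in C1-C8's place in 100; in 0 the two are level or no call can be made; in this step C1-C8 is the further along. At the more reliable ωB97M-V/def2-TZVP the median reaction energy for the 1,3-dipolar cycloaddition of a nitrile oxide to an alkene would be about -45 kcal/mol in place of -34.6 kcal/mol. At ωB97M-V/def2-TZVP the median reaction energy for the loss of carbon dioxide from a 1,3,4-oxathiazol-2-one to a nitrile sulfide would be about +18 kcal/mol in place of +8.6 kcal/mol.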